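Before believing anything about a substituent, ask what the drawings alone fix. The methyl member is `C/[N+:9]([CH2-:4])=[CH:3]\C.COC(=O)OC[C:6]#[CH:7]>>COC(=O)OC[C:6]1=[CH:7][CH2:4][N:9](C)[C@H:3]1C`, and the vinyl member is `C=C/[CH:3]=[N+:9](\C)[CH2-:4].COC(=O)OC[C:6]#[CH:7]>>C=C[C@@H:3]1[N:9](C)[CH2:4][CH:7]=[C:6]1COC(=O)OC`. In each, C3 and C4 are the two ends of the ylide with N9 between them, while C6 and C7 are the alkyne carbons, and C6 carries the methylene of the carbonate group. Two bonds form, C3-C6 and C4-C7, and a ring of five atoms closes. C3-N9, drawn double, drops to a single bond, and C6-C7, drawn triple, drops to a double bond. The one thing changed is the group on C3, methyl in one member and vinyl in the other. C3 gains a bond in both reactions, and the change therefore sits directly on a reacting atom.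

What should such a change do to the barrier? The forecaster reasoned that the frontier orbitals of ylide and alkyne would govern the step. It expected a conjugated vinyl group to raise the occupied orbital of the ylide and narrow the gap to the alkyne. It thought that conjugation lost as C3 turns tetrahedral would cut into that benefit. The forecaster judged that the benefit would slightly outweigh the loss. The forecaster concluded that the vinyl member should have the lower barrier, and it guessed a size for the gap.

Energies are given in electronic energy at ωB97M-V/def2-TZVP//B3LYP-D3(BJ)/def2-SVP in the gas phase and a barrier is counted from the separated molecules, unless something else is named. The blind forecast that the vinyl member would have the lower barrier does not hold: the barrier in electronic energy above the separated molecules at ωB97M-V/def2-TZVP//B3LYP-D3(BJ)/def2-SVP in the gas phase for the vinyl member, -3.0 kcal/mol, is higher than that for the methyl member, -5.0 kcal/mol. How wide is the gap between the two? The barrier in electronic energy above the separated molecules at ωB97M-V/def2-TZVP//B3LYP-D3(BJ)/def2-SVP in the gas phase of the methyl member lies 2.0 kcal/mol below that of the vinyl member. The blind forecast of 1.5 kcal/mol for the gap by which the vinyl member would lie below the other, both barriers taken in electronic energy above the separated molecules at ωB97M-V/def2-TZVP//B3LYP-D3(BJ)/def2-SVP in the gas phase, came out 3.5 kcal/mol too large.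

A barrier alone leaves open what the bonds are doing at the saddle point, and that has to be asked bond by bond. By bond order is meant the Wiberg bond order in the IAO basis, at B3LYP-D3(BJ)/def2-SVP. Where do the two saddle points stand on the path? The transition state is early in both members.

C3 carries the changed group. The question therefore goes to C3-C6: how far has it come? The share of its change in bond order that C3-C6 has made at the transition state of the vinyl member, 15%, and that at the transition state of the methyl member, 12%, are about the same. What of C4-C7, at the other end of the ylide? The share of its change in bond order that C4-C7 has made at the transition state of the vinyl member, 23%, is larger than that at the transition state of the methyl member, 15%. And the pair of forming bonds as a whole? On average the two forming bonds stand at 14% of their change in bond order at the transition state of the methyl member, and on average the two forming bonds stand at 19% of their change in bond order at the transition state of the vinyl member.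

Take the methyl member alone for a moment: does one of its two forming bonds stand apart? C4-C7 and C3-C6 are about equally far along at the transition state of the methyl member. How evenly do the bonds change in each member? The synchronicity at the transition state of the methyl member, 0.91, is larger than that at the transition state of the vinyl member, 0.78.

Where does each step end? The reaction energy in electronic energy between the separate, relaxed molecules of the two sides at ωB97M-V/def2-TZVP//B3LYP-D3(BJ)/def2-SVP in the gas phase for the methyl member, -94.6 kcal/mol, is lower than that for the vinyl member, -86.7 kcal/mol.

One check remains on the two barriers themselves, at the level used for the geometries. The barrier in electronic energy above the separated molecules at B3LYP-D3(BJ)/def2-SVP in the gas phase for the vinyl member, -6.4 kcal/mol, is higher than that for the methyl member, -8.0 kcal/mol.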